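What happens to the molecule in `[H]/N=[CH:8]/[CH2:1][OH:3]>>[O:3]=[CH2:1].N=[CH2:8]` as it comes apart, and which atoms are involved?

At the saddle point the reacting atoms form a ring of four atoms: C1, O3, H3 and C8, in that order round the ring. The bonds that change in this step: a carbon-hydrogen bond forms, a carbon-carbon bond breaks, a hydrogen-oxygen bond breaks and a carbon-oxygen single bond becomes a double bond; the members of its class, steps that start from one molecule, drawn from two public data sets and recomputed here, share this pattern. Of a structure only the changing bonds, and which of them have an atom in common, decide on membership; 10 non-hydrogen atoms is the largest member's size.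

Let us read the reactant patiently, one end at a time. It is `[H]/N=[CH:8]/[CH2:1][OH:3]`, a chain of two carbons with an oxygen at one end and a nitrogen at the other. C1 is a methylene carbon: it bears two hydrogens and O3, a hydroxyl oxygen that holds H3. C8 is an imine carbon: it bears one hydrogen and a double bond to nitrogen, and that nitrogen carries a hydrogen of its own. C1-C8 is the one bond joining the two carbons. O3 and C8 have no bond between them in the reactant.

Now the changes. C8-H3 forms, and O3-H3 breaks. C1-C8 breaks, and C1-O3 rises to a double bond. One molecule gives two, formaldehyde, `[CH2:1]=[O:3]`, and methanimine, `[CH2:8]=N`: what is new is a carbonyl group at C1 and a second hydrogen at C8.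

The two barriers told here count from the minimum at the reactant end of the path; in this class one molecule passes through the saddle point; all at B3LYP-D3(BJ)/def2-SVP in the gas phase, the geometries and harmonic frequencies too. To the electronic barrier is added the change in zero-point energy, the energy that a molecule's vibrations keep even at absolute zero. For this step the calculation gives 95.9 kcal/mol in electronic energy and 90.3 kcal/mol with zero-point energy: its correction is -5.6 kcal/mol. 191 of this class's steps give a median correction of -4.9 kcal/mol; their middle four fifths span -5.7 kcal/mol to -3.9 kcal/mol; the step told here lies inside that range. For a further step of the class: its electronic barrier less 4.9 kcal/mol, margin 1.0 kcal/mol: enough in at least four of five counted steps. Tried on this step: 95.9 kcal/mol with 4.9 kcal/mol taken off comes to 91.0 kcal/mol; the calculation gives 90.3 kcal/mol: 0.7 kcal/mol off, inside the margin.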